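Where does the step `C[Si](C)(C)Oc1ccc(-[c:5]2[n:9][s:4][c:2](=O)[o:3]2)s1>>C[Si](C)(C)Oc1ccc([C:5]#[N+:9][S-:4])s1.O=[C:2]=[O:3]` stand in its class, and what does it do to its bonds?

The step drawn here, read from left to right, is a loss of carbon dioxide from a 1,3,4-oxathiazol-2-one to a nitrile sulfide.

The bonds to be broken are C5-O3 and S4-C2, and the drawing has no bond to be made between atoms that start apart. The reactant side holds one molecule, built on a five-membered ring that runs C5, N9, S4, C2, O3 and back to C5. C2 is the carbonyl carbon of this ring: it bears an oxygen outside the ring through a double bond, and its ring neighbours are S4 and O3. C5 lies between N9 and O3 and carries a thiophene, joined through a carbon next to the thiophene sulfur. The other carbon next to that sulfur bears an oxygen, and this oxygen carries a trimethylsilyl group. S4 and O3 have ring neighbours alone.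

The product side holds two molecules. One is carbon dioxide, made of C2, O3 and the carbonyl oxygen: C2-O3 rises to a double bond, and C2 has these two oxygens as its only partners. The other is the nitrile sulfide, a chain of C5, N9 and S4 on the thiophene carbon. C5-N9 is drawn there as a triple bond, and S4 stands at the end of the chain with N9 as its sole partner. N9 bears a formal positive charge and S4 a formal negative charge.

The geometries come from B3LYP-D3(BJ)/def2-SVP and stay the same at both levels; each reaction energy is taken between the separate, relaxed molecules of the two sides; all energies are electronic energies in the gas phase.

From B3LYP-D3(BJ)/def2-SVP to B3LYP-D3(BJ)/def2-TZVP this step's reaction energy goes from 13.6 kcal/mol to 11.3 kcal/mol; that is a shift of -2.3 kcal/mol.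

In this class, with 261 steps counted, the shift has its median at -2.9 kcal/mol; -3.2 kcal/mol to -2.2 kcal/mol holds eight of ten; this step, one of those counted, lies inside that span.

On a further step of the class, take 2.9 kcal/mol off its reaction energy at B3LYP-D3(BJ)/def2-SVP to estimate the one at B3LYP-D3(BJ)/def2-TZVP, give or take 0.7 kcal/mol (how far that span reaches from its median); what the margin covers is the shift's spread among the counted steps, not the error of either level.

On this step: 13.6 kcal/mol less 2.9 kcal/mol gives 10.7 kcal/mol; the value computed at B3LYP-D3(BJ)/def2-TZVP is 11.3 kcal/mol; the two values lie 0.6 kcal/mol apart, inside the margin. With the geometries unchanged, a better level, ωB97M-V/def2-TZVP, gives this step a reaction energy of +22.0 kcal/mol.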